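`O=[S@@:2]1[CH2:7][CH:4]=[CH:6][C@@H:3](c2cccc(Cl)c2)[O:5]1`

Start with the ring of six atoms in which the bonds change, and walk round it with me. You leave S2, go to C7, then on to C4, C6 and C3, pass O5 and arrive back at S2. Now look at what sits on that ring. S2 carries a second oxygen outside the ring, C7 is a methylene group, C4 and C6 are joined by a carbon-carbon double bond, and C3 carries a hydrogen and the chlorophenyl group.

Here is the step as drawn, with labels on the reacting atoms: `O=[S@@:2]1[CH2:7][CH:4]=[CH:6][C@@H:3](c2cccc(Cl)c2)[O:5]1>>O=[S:2]=[O:5].Clc1cccc(/[CH:3]=[CH:6]\[CH:4]=[CH2:7])c1`. The step drawn here, read from left to right, is a retro-hetero-Diels-Alder loss of sulfur dioxide from a sultine to a diene.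

Now compare the two sides, atom by atom. On the right, S2 is bonded to O5 and the other oxygen, and you get `O=[S:2]=[O:5]`. The four carbons C7, C4, C6 and C3 stay in one chain with the chlorophenyl group on C3, and you get `[CH2:7]=[CH:4]/[CH:6]=[CH:3]\c1cccc(Cl)c1`. Read the bonds off the drawing: C7-S2 breaks and C3-O5 breaks. C7-C4 rises to a double bond, C6-C3 rises to a double bond, C4-C6 drops to a single bond, and O5-S2 rises to a double bond. In the calculation, the reacting atoms form a ring of six at the transition state, and its shape is endo.

Now you can follow the path. From here on, energies are given in electronic energy at B3LYP-D3(BJ)/def2-SVP in the gas phase, unless something else is named, and a barrier is counted from the minimum at the reactant end of the path. For the bonds, charges are IAO charges and bond orders are Wiberg bond orders in the IAO basis. Keep your eye on C7-S2, which joins the methylene carbon to sulfur, and on C3-O5, which joins the carbon bearing the chlorophenyl group to the ring oxygen. How long are these two bonds near the start of the stretch? In the calculation, 2% into the stretch of the path in which the bonds change, the electronic energy at B3LYP-D3(BJ)/def2-SVP in the gas phase stands at 4.7 kcal/mol above the minimum at the reactant end of the path; C7-S2 is 1.90 Å long (bond order 0.79), C3-O5 is 1.47 Å long (0.89).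

Where does the transition state lie? The transition state lies at 45% of the stretch of the path in which the bonds change. How high does it stand? The climb comes out as a barrier of 20.3 kcal/mol in electronic energy above the minimum at the reactant end of the path at B3LYP-D3(BJ)/def2-SVP in the gas phase. Beside it stands a barrier of 26.2 kcal/mol in electronic energy above the minimum at the reactant end of the path at ωB97M-V/def2-TZVP//B3LYP-D3(BJ)/def2-SVP in the gas phase. And how far have the bond changes come there? Judged by how far the bond changes have come at the transition state, 56% on average (under 40% early, over 60% late), the transition state is central; the per cent of the stretch says where it lies on the way, which is another measure. The path has a single stage.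

Now return to C7-S2 and C3-O5 on the other side of the transition state. What do you find there? On the computed path, 74% into the stretch of the path in which the bonds change, the electronic energy at B3LYP-D3(BJ)/def2-SVP in the gas phase stands at 15.2 kcal/mol above the minimum at the reactant end of the path; C7-S2 is 2.51 Å long (bond order 0.18), C3-O5 is 2.36 Å long (0.10). Note that the point at 74% of that stretch is not the path's end: its energy stands 7.1 kcal/mol above the minimum at the product end of the path. The step has a reaction energy in electronic energy between the minima at the two ends of the path at B3LYP-D3(BJ)/def2-SVP in the gas phase that comes to 8.1 kcal/mol.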